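`O=C1CCC[CH:2]=[C:3]1Cl.FC(F)(F)[C:4](=[O:6])[O:10][OH:1]>>O=C1CCC[C@@H:2]2[C@@:3]1(Cl)[O:1]2.FC(F)(F)[C:4]([OH:6])=[O:10]`

`O=C1CCC[CH:2]=[C:3]1Cl.C[C:4](=[O:6])[O:10][OH:1]>>O=C1CCC[C@H:2]2[C@:3]1(Cl)[O:1]2.C[C:4]([OH:6])=[O:10]`

One class holds both reactions shown: taken from left to right as drawn, either one is an epoxidation of an alkene by a peracid (the Prilezhaev reaction).

The trifluoromethyl member and the methyl member share their alkene partner on the left-hand side, a six-membered cyclic ketone with a chlorine on the alkene carbon next to the carbonyl group. In this partner, C2 and C3 carry the double bond and C3 bears the chlorine. The second molecule on the left-hand side of each member is a peracid: C4 carries O6 as its carbonyl oxygen and O10 as the link to O1, and O1 bears H1. The right-hand side of each member holds an epoxide and a carboxylic acid. The epoxide has a three-membered ring fused to the six-membered ring. The bonds C2-O1, C3-O1 and H1-O6 form, and O1-H1 and O1-O10 break. C2-C3 drops to a single bond, O10-C4 rises to a double bond, and C4-O6 drops to a single bond. The one group changed is the substituent on C4: a trifluoromethyl group in the trifluoromethyl member, a methyl group in the methyl member. On the left-hand side this group sits on C4 of the peracid, an atom whose bonds to O6 and O10 change, with O10 between C4 and O1. On the right-hand side it sits on C4 of the carboxylic acid, the molecule separate from the epoxide.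

The reaction energies compared are electronic ones, for the gas phase; a difference of 1.0 kcal/mol or less is too close to call; above that, the lower reaction energy is the more negative or less positive one; either member's reaction energy is a difference between the separate, relaxed molecules of the two sides: right-hand side less left-hand side; the structures of reactants and products were optimised once, at B3LYP-D3(BJ)/def2-SVP, and both levels use them. At B3LYP-D3(BJ)/def2-SVP the reaction energy of the trifluoromethyl member is -48.9 kcal/mol and that of the methyl member -45.3 kcal/mol, so that the trifluoromethyl member lies 3.6 kcal/mol lower. Taken at ωB97M-V/def2-TZVP, the reaction energy is -51.2 kcal/mol in the trifluoromethyl member's case and -47.8 kcal/mol in the methyl member's, so that the trifluoromethyl member lies 3.4 kcal/mol lower. Run the methyl member's reaction forwards and the trifluoromethyl member's backwards, on paper: the energy of that exchange is the methyl member's reaction energy less the trifluoromethyl member's. From B3LYP-D3(BJ)/def2-SVP to ωB97M-V/def2-TZVP, -2.3 kcal/mol is the shift of the trifluoromethyl member's reaction energy and -2.5 kcal/mol that of the methyl member's; the difference reads +3.6 kcal/mol at B3LYP-D3(BJ)/def2-SVP and +3.4 kcal/mol at ωB97M-V/def2-TZVP and so changes by 0.2 kcal/mol. Within the class (570 counted pairs from 412 reactions), one reaction energy shifts by 1.8 kcal/mol and a pair's difference by 0.2 kcal/mol (median sizes); in eight pairs out of ten the difference changes by 0.5 kcal/mol at most; a lower member can be named at B3LYP-D3(BJ)/def2-SVP in 314 pairs: at ωB97M-V/def2-TZVP the same member is lower in 289, the other in none, and the call is too close in 25; this pair was itself counted. Looking ahead to the next pair of this class, take the difference at ωB97M-V/def2-TZVP to be its value at B3LYP-D3(BJ)/def2-SVP: within 0.5 kcal/mol of that value eight times out of ten; in 289 of the 314 ranked pairs the lower member stays the same; single reaction energies are shifted at least twice as much, 1.8 kcal/mol against 0.2 kcal/mol in the median; agreement between the two settings is counted; the accuracy of either level is a separate matter. In this pair the difference changes by 0.2 kcal/mol, within the rule's 0.5 kcal/mol; the trifluoromethyl member stays the lower member, at B3LYP-D3(BJ)/def2-SVP and at ωB97M-V/def2-TZVP.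

How often such an estimate holds was counted on some computed cases of the class; for further cases it may hold less often.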